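`C[C:2](C)=[N+:9](Cc1ccccc1)[BH3-:3]>>C[CH:2](C)[N:9](Cc1ccccc1)[BH2:3]`

`COc1cccc([N+:9]([BH3-:3])=[C:2](C)C)c1>>COc1cccc([N:9]([BH2:3])[CH:2](C)C)c1`

As drawn, from left to right, either reaction is a hydride shift from boron to carbon in the Lewis adduct of a borane and an imine.

One change separates the two structures: the group on N9, a benzyl group in the benzyl member and a 3-methoxyphenyl group in the 3-methoxyphenyl member. Everything else in the drawings is shared. Each starting molecule has N9 formally positive, double-bonded to C2 and single-bonded to B3. C2 carries two methyl groups, and B3 is formally negative with three hydrogens, H3 among them. Both reactions do the same bond work: H3-C2 forms, B3-H3 breaks, and C2-N9 drops to a single bond. B3 stays bonded to N9. Now where the group sits: directly on N9, the atom bonded to both C2 and B3, the two atoms that trade H3. In the benzyl member a methylene carbon links N9 to the phenyl ring. In the 3-methoxyphenyl member a ring carbon is bonded straight to N9, and the methoxy group sits meta to that carbon, outside the set of reacting atoms. Products, as drawn: neutral molecules in which N9 holds an isopropyl group, built on C2 and H3, the unchanged group, and a boron with two hydrogens.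

The geometries come from B3LYP-D3(BJ)/def2-SVP for both levels; for either member a barrier is the height above the reactant at its lowest located minimum; all barriers here are electronic energies in the gas phase; a gap is called only where it is larger than 1.0 kcal/mol. At B3LYP-D3(BJ)/def2-SVP one finds a barrier of 27.2 kcal/mol for the benzyl member and of 25.7 kcal/mol for the 3-methoxyphenyl member, a gap of 1.5 kcal/mol with the 3-methoxyphenyl member as the lower. At B3LYP-D3(BJ)/def2-TZVP the barrier is 27.1 kcal/mol for the benzyl member and 26.0 kcal/mol for the 3-methoxyphenyl member; the gap is 1.1 kcal/mol, and the lower barrier is the 3-methoxyphenyl member's. The barriers move by -0.1 kcal/mol for the benzyl member and by +0.3 kcal/mol for the 3-methoxyphenyl member between B3LYP-D3(BJ)/def2-SVP and B3LYP-D3(BJ)/def2-TZVP: the gap (the 3-methoxyphenyl member's barrier less the benzyl member's) goes from -1.5 kcal/mol to -1.1 kcal/mol and so moves by 0.4 kcal/mol. Among 115 counted pairs that 80 reactions of the class form, the same change of level moves a barrier by 0.3 kcal/mol in the median and a pair's gap by 0.3 kcal/mol, sizes without sign; eight of ten gaps move by 0.6 kcal/mol or less; counted over the 75 pairs whose gap is called at B3LYP-D3(BJ)/def2-SVP: the same order at B3LYP-D3(BJ)/def2-TZVP in 72, the other order in none, too close to call in 3; this pair is one of those counted. Where a further pair of the class comes in, the gap at B3LYP-D3(BJ)/def2-TZVP is usually found within 0.6 kcal/mol of the gap at B3LYP-D3(BJ)/def2-SVP; a barrier by itself moves by 0.3 kcal/mol in the median, no further than a gap (0.3 kcal/mol); the 0.6 kcal/mol comes from the spread of the gaps' moves and holds nothing of the error of either level. For this pair the gap's move is 0.4 kcal/mol: within the 0.6 kcal/mol of eight in ten; and the order stands: the lower barrier is the 3-methoxyphenyl member's at B3LYP-D3(BJ)/def2-SVP and at B3LYP-D3(BJ)/def2-TZVP.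

How often such an estimate holds was counted on some computed cases of the class; for further cases it may hold less often.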